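The bonds that have to be made and broken are read off the reaction `O=[CH:2][N:6](O)[CH2:9][NH2:4]>>O[N:6]=[CH2:9].O=[CH:2][NH2:4]`. The steps classed with this one are steps that start from one molecule, taken from a public data set and computed anew; they share one pattern of bonds with it: a carbon-nitrogen bond forms, two carbon-nitrogen bonds break and a carbon-nitrogen single bond becomes a double bond. In the steps of one class the same bonds change and the same ones share an atom; the members have at most 10 non-hydrogen atoms. The reactant `[NH2:4][CH2:9][N:6](O)[CH:2]=O` is a substituted formamide, and its heavy-atom backbone runs from the formyl carbon C2 through N6 and the methylene carbon C9 to the amino nitrogen N4. C2 carries the carbonyl oxygen and one hydrogen. N6 is bonded to C2 and C9 and carries a hydroxyl group, with no hydrogen of its own. C9 carries two hydrogens and links N6 to N4. N4 stands at the end of the chain with two hydrogens, and C9 is its one heavy-atom neighbour. No atom bears a formal charge in any of the three structures. One molecule enters the step and two leave it. At the saddle point the reacting atoms C2, N6, C9 and N4 form a ring of four atoms. N4-C2 forms between the amino nitrogen and the formyl carbon, and N6-C2 breaks: C2 now bears N4 in place of N6, which gives formamide, `[NH2:4][CH:2]=O`. C9-N4 breaks and C9-N6 rises to a double bond, which gives the oxime of formaldehyde, `C=NO`. Both barriers are electronic energies in the gas phase, counted from the minimum at the reactant end of the path, on geometries from B3LYP-D3(BJ)/def2-SVP. The barrier of this step: 57.6 kcal/mol at B3LYP/def2-SVP; 57.0 kcal/mol at B3LYP-D3(BJ)/def2-SVP; the move, -0.6 kcal/mol. Among the 162 steps of its class computed alike the median move is -0.7 kcal/mol; between -1.6 kcal/mol and +0.2 kcal/mol lie eight of ten: this step lies inside that span. The class's median move, -0.7 kcal/mol, is smaller than the allowance, so it is the allowance that counts; what carries over to a next step computed alike is the barrier at B3LYP/def2-SVP plus the class's median, with an allowance of 0.9 kcal/mol, as an estimate of the barrier at B3LYP-D3(BJ)/def2-SVP: of the steps counted, eight of ten or more bear that out. Left as it stands, this step's 57.6 kcal/mol at B3LYP/def2-SVP lies 0.6 kcal/mol from its barrier at B3LYP-D3(BJ)/def2-SVP; once the median is added the distance is 0.1 kcal/mol (the sum: 56.9 kcal/mol): within the allowance. This step is one of the 162 steps counted.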